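`C[S-:1].COC[CH2:4][Br:6]`

Let us start with the bonds, class. S1-C4 has to be made as a new bond, and C4-Br6 has to be broken. That is the whole list of changes, and you can read it straight off the labelled reaction: `C[S-:1].COC[CH2:4][Br:6]>>COC[CH2:4][S:1]C.[Br-:6]`.

Look at the two partners. One is `C[S-:1]`, a sulfur atom that carries a methyl group and a formal negative charge. The other is `COC[CH2:4][Br:6]`, a chain in which a methoxy group is joined to a methylene group, and that methylene group to C4. What does C4 carry? Two hydrogens, the chain carbon and Br6. In the products, `COCCSC` and `[Br-:6]`, the sulfur stands where the bromine stood, and the negative charge now sits on Br6.

So what is open? Three things. How high is the barrier? Where on the way from one side to the other does the transition state lie? And do the two bonds change in one go or in separate stages? You are going to walk along the path and pick up the answers as they come.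

Two conventions are needed for that walk. For the energies, what follows is electronic energy at B3LYP-D3(BJ)/ma-def2-SVP (with p functions on hydrogen) in a conductor-like polarizable continuum model of acetonitrile wherever nothing else is named, with each barrier counted from the complex of the two partners; the geometries were optimised in that medium too. For the bonds, charges are IAO charges and bond orders are Wiberg bond orders in the IAO basis.

Now step onto the path on the reactant side of the top and look at C4, with the sulfur on one hand and the bromine on the other. How long are the two contacts there, and what has it cost to get there? In the calculation, at 24% of the stretch of the path in which the bonds change the electronic energy at B3LYP-D3(BJ)/ma-def2-SVP (with p functions on hydrogen) in a conductor-like polarizable continuum model of acetonitrile is 10.6 kcal/mol above the complex of the two partners, with S1-C4 at 2.87 Å (bond order 0.20), C4-Br6 at 2.28 Å (0.68).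

Where is the top? The computed path says that the transition state comes at 33% of the stretch of the path in which the bonds change. And how is that position to be judged? Here judged by how far the bond changes have come, the transition state is early.

How high is it, then? The saddle point stands for an 11.1 kcal/mol barrier in electronic energy above the complex of the two partners at B3LYP-D3(BJ)/ma-def2-SVP (with p functions on hydrogen) in a conductor-like polarizable continuum model of acetonitrile. A second functional on the same geometries gives a 15.1 kcal/mol barrier in electronic energy above the complex of the two partners at ωB97M-V/def2-TZVP//B3LYP-D3(BJ)/ma-def2-SVP (with p functions on hydrogen) in a conductor-like polarizable continuum model of acetonitrile.

Next comes the question of staging. You have two bonds on one carbon atom; is there a pause anywhere between their changes? The answer of the calculation is that along the path the bonds change in one stage. If you want a marker for each bond, there is one for the sulfur side, where S1-C4 reaches half of its change at 50% of the stretch of the path in which the bonds change. There is one for the bromine side too, where C4-Br6 reaches half of its change at 40% of that stretch.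

What remains to look at? The product end. Keep your eye on the same three atoms, S1, C4 and Br6, and ask what the two distances and the two bond orders are now, and where the energy stands against the complex you started from. Close to the end of the stretch, at 96% of the stretch of the path in which the bonds change the electronic energy at B3LYP-D3(BJ)/ma-def2-SVP (with p functions on hydrogen) in a conductor-like polarizable continuum model of acetonitrile is 17.1 kcal/mol below the complex of the two partners, with S1-C4 at 2.10 Å (bond order 0.91), C4-Br6 at 2.95 Å (0.04).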